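In `COC(=O)[c:7]1nc[cH:9][n:8][n:5]1.C[C:4]#[CH:6]>>COC(=O)[c:7]1nc[cH:9][c:4](C)[cH:6]1.[N:8]#[N:5]` the methyl ester group sits on C7 of the six-membered ring, and the methyl group sits on C4 of the alkyne. As drawn, from left to right, this step is a Diels-Alder reaction of a triazine or pyridazine with an alkyne in which dinitrogen leaves in the same kinetic step. From the saddle point the path followed at this level leads down to the aromatic ring and dinitrogen and passes the bicyclic adduct's geometry without stopping at a minimum.

What does each molecule bring? The ring molecule is a triazine: its atoms run C7, N5, N8, C9, then an unlabelled carbon, then an unlabelled nitrogen that closes back to C7. C7 stands between N5 and that unlabelled nitrogen, and C9 bears one hydrogen beside N8. The alkyne is propyne, whose triple bond joins C4 to C6, and C6 bears one hydrogen.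

Which bonds form? C7-C6 forms and C9-C4 forms. C7 and C9 stand opposite each other in the ring.

Which bonds break? C7-N5 breaks and N8-C9 breaks, and N5 and N8 leave joined as dinitrogen.

What is new in the product? It has a pyridine ring holding C6 and C4 in the places of N5 and N8, with C4 bearing the methyl group and C6 its hydrogen beside the ester-bearing C7.

Barriers from the separated molecules, in electronic energy, in the gas phase, on geometries optimised at B3LYP-D3(BJ)/def2-SVP. From M06-2X/def2-TZVP to ωB97M-V/def2-TZVP this step's barrier goes from 22.3 kcal/mol to 21.8 kcal/mol: by -0.5 kcal/mol. The moves of 296 steps computed alike in its class have the median -0.5 kcal/mol; eight of ten of those steps lie between -1.0 kcal/mol and -0.1 kcal/mol: this step lies inside that span. A small median move, -0.5 kcal/mol: the allowance is what to mind; the ωB97M-V/def2-TZVP barrier of a next step computed alike is estimated from its M06-2X/def2-TZVP barrier by adding the class's median, and 0.5 kcal/mol is the allowance: for eight of ten or more of the counted steps the allowance was enough. By themselves this step's two barriers differ by 0.5 kcal/mol; the median puts the sum at 21.8 kcal/mol, a distance of 0.0 kcal/mol: within the allowance. The 296 steps counted include this step.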